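`O=[C:9]1[O:2][C@@H:1]2[CH:10]=[CH:7][C@@:8]1(C(F)(F)F)[C:11](C(F)(F)F)=[CH:6]2>>O=[C:9]=[O:2].FC(F)(F)[c:8]1[cH:7][cH:10][cH:1][cH:6][c:11]1C(F)(F)F`

`COB(OC)[C:11]1=[CH:6][C@H:1]2[O:2][C:9](=O)[C@:8]1(C(F)(F)F)[CH:7]=[CH:10]2>>O=[C:9]=[O:2].COB(OC)[c:11]1[c:8](C(F)(F)F)[cH:7][cH:10][cH:1][cH:6]1`

One class holds both reactions shown: taken from left to right as drawn, either one is a retro-Diels-Alder loss of carbon dioxide from the bicyclic adduct of a 2-pyrone and an alkyne.

Common to both members is the bicyclic frame of the left-hand side: a six-membered carbocycle of C8, C7, C10, C1, C6 and C11, spanned from C1 to C8 by a lactone bridge in which O2 is bonded to C1 and the carbonyl carbon C9 to C8, with a trifluoromethyl group on C8. The right-hand side of each reaction holds two separate molecules: carbon dioxide, made of C9, O2 and the carbonyl oxygen, and a disubstituted benzene built from the six ring carbons. Two bonds break, C8-C9 and C1-O2, and the bridge is gone. O2-C9 rises to a double bond. In the carbocycle of the left-hand side, C7-C10 and C11-C6 are the drawn double bonds, and C8 and C1 are the two saturated ring atoms. C8-C7, C8-C11, C10-C1 and C1-C6 gain double-bond character, and on the right-hand side all six ring bonds belong to the benzene ring. The changed group stands on C11: the trifluoromethyl member carries a trifluoromethyl group there, the dimethoxyboryl member a dimethoxyboryl group, attached through boron. C11 is an end of C8-C11 and C11-C6 and is bonded directly to C8, an atom of the breaking bond C8-C9, while C6 separates it from C1, an atom of the breaking bond C1-O2. On the right-hand side the group stands on C11 of the benzene ring, adjacent to the trifluoromethyl group on C8.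

The structures of reactants and products were optimised once, at B3LYP-D3(BJ)/def2-SVP, and both levels use them; which member has the lower, that is the more negative, reaction energy is said only for differences above 1.0 kcal/mol; gas phase and electronic energy are common to the four reaction energies; right-hand side less left-hand side, taken between the separate, relaxed molecules of the two sides: that is either member's reaction energy. Taken at M06-2X/def2-TZVP, the reaction energy is -49.8 kcal/mol in the trifluoromethyl member's case and -47.0 kcal/mol in the dimethoxyboryl member's; the two differ by 2.8 kcal/mol, with the trifluoromethyl member the lower. At ωB97M-V/def2-TZVP the reaction energy of the trifluoromethyl member is -47.0 kcal/mol and that of the dimethoxyboryl member -44.3 kcal/mol, so that the trifluoromethyl member lies 2.7 kcal/mol lower. The difference, the dimethoxyboryl member's reaction energy less the trifluoromethyl member's, is what a formal exchange would cost or give: the dimethoxyboryl member's reaction forwards together with the trifluoromethyl member's backwards. Between M06-2X/def2-TZVP and ωB97M-V/def2-TZVP the shifts in reaction energy are +2.8 kcal/mol for the trifluoromethyl member, +2.7 kcal/mol for the dimethoxyboryl member; the difference between the two changes by 0.1 kcal/mol, from +2.8 kcal/mol to +2.7 kcal/mol. From 245 reactions of this class 326 pairs were formed and counted: the median sizes are 2.7 kcal/mol for the shift of a reaction energy and 0.2 kcal/mol for the change of a difference; in eight pairs out of ten the change stays at 0.3 kcal/mol or less; ranking is possible at M06-2X/def2-TZVP for 242 pairs: at ωB97M-V/def2-TZVP the ranking comes out the same in 228, opposite in none, too close to call in 14; this pair was itself counted. For one more pair from the class, the difference at M06-2X/def2-TZVP is kept as the estimate at ωB97M-V/def2-TZVP, with 0.3 kcal/mol either way covering eight cases out of ten; of the 242 ranked pairs the ranking survives in 228; single reaction energies are shifted at least twice as much, 2.7 kcal/mol against 0.2 kcal/mol in the median; the counts compare one setting with the other and give no verdict on either level. This pair's own difference changes by 0.1 kcal/mol between the two settings, within the rule's 0.3 kcal/mol; the trifluoromethyl member stays the lower member, at M06-2X/def2-TZVP and at ωB97M-V/def2-TZVP.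

How often such an estimate holds was counted on some computed cases of the class; for further cases it may hold less often.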